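How high is the barrier of this step, and how long are the two forming bonds at the saddle point: `[C@@H]12[C@](CCCC1(C)C)([C@H](C(=CC2)C)CC[C@@](O[C@@H]1O[C@H]([C@H]([C@H](O)[C@H]1O)O)C)([CH:1]=[CH2:4])C)C.C1CCC(CC1)[C:9]#[N+:2][O-:3]>>[C@H]1(CC[C@]([C@H:1]2[CH2:4][C:9](=[N:2][O:3]2)C2CCCCC2)(O[C@H]2[C@@H]([C@H]([C@H](O)[C@@H](O2)C)O)O)C)C(=CC[C@H]2C(CCC[C@@]21C)(C)C)C`?

The forecaster thought that the two new bonds should form in a single step, to unequal extents. The forecaster reasoned that the transition state should be early, because the step should release much energy and the dipole should be high in energy. It expected C4-C9 to be the tighter forming bond, because C9 should overlap well with the terminal alkene carbon. It expected C1-O3 to be the looser one, and it thought the neighbouring tertiary center should stretch that bond further.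

Then came the height of the barrier. The forecaster judged that the alkene should not be strongly activated. It reasoned that the allylic oxygen should have a small effect on the rate and that the tertiary center should add some cost at C1. The forecaster reasoned that dispersion contact between the large ring system and the cyclohexyl ring should lower the barrier in the gas phase. It thought that the sugar hydroxyl groups could lower it further by reaching the dipole oxygen, and it thought that the ordered transition state might give some of that gain back.

Now let us put those expectations aside and read the drawing patiently.

The drawing shows a cycloaddition of a nitrile oxide to a terminal alkene.

In the substrate, C1 and C4 are the two carbons of the vinyl group. C1 is bonded to a fully substituted carbon that carries a methyl group, a side chain and the sugar oxygen. In the cyclohexyl nitrile oxide, C9 carries the cyclohexyl ring and is bonded to N2, and N2 is bonded to O3. Between the two sides, C4-C9 and C1-O3 form. In the product, C4-C1 is a single bond and C9-N2 is a double bond. The product also holds a new five-membered ring.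

With the drawing clear, we can turn to the energies. Behind both geometries and energies stands a neural network potential named OrbMol v2. The potential was trained to match ωB97M-V with def2-TZVPD. A small network taught on similar steps at the potential's target DFT level corrected both geometries and energies. Counting starts at the isolated molecules, with gas-phase electronic energy.

The step as a whole comes with a -50.2 kcal/mol reaction energy, between the separate, relaxed molecules of both sides. Its height comes out as a 12.0 kcal/mol barrier. The blind guess of 11.0 kcal/mol for the barrier turned out 1.0 kcal/mol too low. The barrier rests on a single starting conformer.

Next we look inside the transition state. GFN2-xTB gave charges and Wiberg bond orders. The two forming bonds show a bond order of 0.27 for C4-C9 in the transition structure and a bond order of 0.18 for C1-O3. Beside these stand a bond order of 1.69 for C4-C1, a bond order of 2.11 for C9-N2 and a bond order of 1.35 for N2-O3.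

That leaves your question about the distances. The new ring has C4-C9 of length 1.50 Å at the product end. The saddle point has C4-C9 at 2.16 Å. The guess of 2.21 Å for C4-C9 turned out 0.05 Å too long.

The carbon-oxygen bond of the new ring comes next, with C1-O3 at 1.45 Å at the end of the path. The saddle point has C1-O3 at 2.33 Å. The guess of 2.40 Å for C1-O3 was 0.07 Å too long.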